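`C/[N:2]=[N:6]/[C-:7]=[NH2+].[CH4:5]`

What changes in this addition of methane when the group on N2 is a hydroxy group in place of a methyl group?

Let us begin with what stays the same. In both reactions one molecule is methane, `[CH4:5]`. The other is a short chain: N2 is double-bonded to N6, N6 is bonded to C7, and C7 is double-bonded to a terminal nitrogen. C7 carries a formal negative charge and that terminal nitrogen a formal positive one. The bond changes are also common to both reactions. C5-H5 breaks in methane, while C7-H5 and C5-N2 form as new bonds, and N2-N6 drops to a single bond; with the product written without formal charges, N6-C7 rises to a double bond and the bond from C7 to the terminal nitrogen drops to a single bond. All of this happens in one step.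

Only one thing differs. The methyl member is `C/[N:2]=[N:6]/[C-:7]=[NH2+]` and the hydroxy member is `[NH2+]=[C-:7]/[N:6]=[N:2]/O`. The group therefore sits directly on a reacting atom, as N2 receives C5 in the new bond.

That leaves some open questions. What happens to the barrier? At each transition state, how does the new bond at N2 compare with the other two bonds? What happens to the charge on N2? And where does each reaction end?

Energies are given in electronic energy at ωB97M-V/def2-TZVP//B3LYP-D3(BJ)/def2-SVP in the gas phase, unless something else is named, and a barrier is counted from the complex of the two partners. In the calculation, going from the methyl member to the hydroxy member raises the barrier in electronic energy above the complex of the two partners at ωB97M-V/def2-TZVP//B3LYP-D3(BJ)/def2-SVP in the gas phase by 1.7 kcal/mol, from 40.9 kcal/mol to 42.6 kcal/mol.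

Now we can look at the two transition states. The bond orders are of Wiberg's kind, in the IAO basis and the charges are IAO charges, at B3LYP-D3(BJ)/def2-SVP. The bond to ask about now is the one at the changed atom, C5-N2. How does it compare with the new bond at C7? C7-H5 is further along than C5-N2 at the transition state of the methyl member, and at the transition state of the hydroxy member, C5-N2 is less advanced than C7-H5. How does it compare with the breaking bond in methane? At the transition state of the methyl member, C5-N2 is less advanced than C5-H5, and at the transition state of the hydroxy member, C5-H5 is further along than C5-N2.

What charge sits on N2 itself? The charge on N2 at the transition state of the methyl member, -0.17 e, is more negative than that at the transition state of the hydroxy member, 0.03 e. The two reacting carbons can be read the same way. The calculation has C7 with a charge of 0.08 e at the transition state of the methyl member and C5 with a charge of -0.51 e. Beside them stand C7 with a charge of 0.10 e at the transition state of the hydroxy member and C5 with a charge of -0.53 e.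

How far have the three bonds come overall, and how evenly? The two members are about the same in the mean share of their change in bond order that the three forming and breaking bonds have made, the charge on H5 and the synchronicity, all at the transition state. Where does the saddle point stand on the path? The transition state is central in both members.

And where does the step end? The reaction energy in electronic energy between the minima at the two ends of the path at ωB97M-V/def2-TZVP//B3LYP-D3(BJ)/def2-SVP in the gas phase for the hydroxy member, -33.2 kcal/mol, is higher than that for the methyl member, -39.6 kcal/mol.

One last look at the barriers, this time with the energies from the geometry optimisation itself. For the first reaction, the optimisation yields a 37.1 kcal/mol barrier in electronic energy above the complex of the two partners at B3LYP-D3(BJ)/def2-SVP in the gas phase for the methyl member. Next to that stands a 35.3 kcal/mol barrier in electronic energy above the complex of the two partners at B3LYP-D3(BJ)/def2-SVP in the gas phase for the hydroxy member.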